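In `CC(C)[CH:9]=[C:3]=O.O=[C:5]=[CH:7]Br>>CC(C)[C@H:9]1[C:3](=O)[C@H:7](Br)[C:5]1=O` the bonds to be made are C9-C5 and C3-C7; none has to break outright, and the bonds that drop to single bonds are C9-C3 and C7-C5. As drawn, from left to right, this step is a [2+2] cycloaddition of two ketenes to a cyclobutane-1,3-dione.

What are the two molecules? The one on the left is isopropylketene. Its central carbon, C3, carries a double bond to oxygen and a double bond to C9, and C9 carries one hydrogen and the isopropyl group. The one on the right is bromoketene. Its central carbon, C5, carries a double bond to oxygen and a double bond to C7, and C7 carries one hydrogen and the bromine atom.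

Which atom joins which? C9, the end of isopropylketene that holds the isopropyl group, joins C5, the central carbon of bromoketene, and C9-C5 forms. C3, the central carbon of isopropylketene, joins C7, the end of bromoketene that holds the bromine atom, and C3-C7 forms. Each new bond therefore links a central carbon of one ketene to the substituted end of the other.

What becomes of the double bonds between carbons? C9-C3 drops to a single bond, and C7-C5 drops to a single bond. The carbon-oxygen double bonds at C3 and C5 remain as drawn.

What is new in the product? It has a four-membered ring of carbon atoms, with the two ketone carbons, C3 and C5, alternating with C9 and C7. C9 now bears the isopropyl group and hydrogen, C7 bears bromine and hydrogen, and both are drawn as stereocentres.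

Counted from the separated molecules: electronic energies, gas phase, geometries from B3LYP-D3(BJ)/def2-SVP throughout. From B3LYP-D3(BJ)/def2-SVP to B3LYP-D3(BJ)/def2-TZVP this step's barrier goes from 7.1 kcal/mol to 9.2 kcal/mol: by +2.1 kcal/mol. That move has a median of +3.0 kcal/mol in its class (99 steps computed alike) and runs from +1.7 kcal/mol to +4.0 kcal/mol in eight of ten: this step lies inside that span. In eight of ten or more of these steps the class's median, added to the barrier at B3LYP-D3(BJ)/def2-SVP, gave the barrier at B3LYP-D3(BJ)/def2-TZVP to within 1.3 kcal/mol: on a next step of the class computed alike allow for that much. Held against this step: the sum, 10.1 kcal/mol, lies 0.9 kcal/mol from the barrier at B3LYP-D3(BJ)/def2-TZVP, 9.2 kcal/mol: inside the allowance.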